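What barrier does the step `CO[C@@H:4]1[CH:5]=[CH:3][S:6]1>>CO/[CH:4]=[CH:5]/[CH:3]=[S:6]` face, how long is S6-C4 at its transition state, and where on the path does that point lie? On seeing these structures, the forecaster reasoned that the methoxy group on C4 would count for most, because its oxygen lone pair would stand right on the carbon whose bond to sulfur would be severed.

As drawn, from left to right, this step is a four-electron ring opening of a 2H-thiete.

The reactant is a four-membered ring of three carbons and one sulfur. In the drawing, S6 is bonded to C3 and C4, C3 and C5 share a double bond, and C4 bears the methoxy group and one hydrogen. S6-C4 breaks, C5-C4 rises to a double bond, S6-C3 rises to a double bond and C3-C5 drops to a single bond. The open chain carries the methoxy group on its carbon-carbon double bond at one end and has a carbon-sulfur double bond at the other.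

The forecaster argued that C4 should acquire partial positive character as S6-C4 stretched. It reasoned that the oxygen lone pair should flow into this developing vacancy and should ease the cleavage. The forecaster thought that a large, polarizable sulfur with a long, weak bond to carbon should help as well. The open chain was expected to gain extended conjugation, and the step was expected to run clearly downhill. From all this the forecaster inferred that the activation free energy should stay clear of the values expected for an all-carbon ring. The forecaster pictured S6-C4 at the transition state as stretched past a normal single bond but short of severed. It concluded that an exothermic, donor-assisted step should place the transition state between the two ends, resembling neither.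

For the energies, what follows is free energy (low modes after Grimme, 1 atm) at B3LYP-D3(BJ)/def2-TZVP on geometries from B3LYP-D3(BJ)/def2-SVP in the gas phase wherever nothing else is named, with each barrier counted from the reactant at its lowest located minimum. The calculation gives a barrier of 7.6 kcal/mol in free energy (low modes after Grimme, 1 atm) above the reactant at its lowest located minimum at B3LYP-D3(BJ)/def2-TZVP//B3LYP-D3(BJ)/def2-SVP in the gas phase. The blind forecast of 24.0 kcal/mol for the barrier in free energy (low modes after Grimme, 1 atm) above the reactant at its lowest located minimum at B3LYP-D3(BJ)/def2-TZVP//B3LYP-D3(BJ)/def2-SVP in the gas phase came out 16.4 kcal/mol too high. Across the step as a whole, the computed result is a -16.4 kcal/mol reaction energy in free energy (low modes after Grimme, 1 atm) between the separate, relaxed molecules of the two sides at B3LYP-D3(BJ)/def2-TZVP//B3LYP-D3(BJ)/def2-SVP in the gas phase. The path runs in one stage.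

The geometry comes next, with the carbon-sulfur bond that opens the ring. The optimised structures have S6-C4 measuring 1.96 Å at the reactant end of the path and S6-C4 measuring 2.48 Å at the transition state. The forecast of 2.25 Å for S6-C4 came out 0.23 Å too short.

The four changing bonds remain to be read. By bond order is meant the Wiberg bond order in the IAO basis, by charge the IAO charge, at B3LYP-D3(BJ)/def2-SVP. The computed structure shows a bond order of 0.48 for S6-C4 at the transition state and a bond order of 1.62 for C3-C5. Beside these stand a bond order of 1.33 for S6-C3 and a bond order of 1.18 for C5-C4. S6-C4 has covered 51% of the way to its product bond order. The blind forecast that the transition state would be central holds: the transition state is central.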